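Which groups sit on the reacting atoms in `Brc1ccc(C[S@@H+:8][SiH2-:1])cc1>>Brc1ccc(C[S:8][SiH3:1])cc1`? On the left, S8 carries three partners: the silicon Si1, the hydrogen H8 and a methylene carbon, which joins it to a benzene ring with bromine in the para position. Si1 carries two unnamed hydrogens beside S8.

The step drawn here, read from left to right, is a shift of a hydrogen from sulfur to silicon in the Lewis adduct of a silylene with a single thiol molecule, the second half of the insertion into the S-H bond, computed in the gas phase.

Where do the formal charges stand? In the reactant S8 bears a positive charge and Si1 a negative one, on neighbouring atoms. The product is drawn with no formal charge on either atom.

Which bonds change? Si1-H8 forms and S8-H8 breaks, as H8 passes from S8 to Si1. In the product Si1 carries three hydrogens, and S8 has two partners, Si1 and the methylene carbon.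

What becomes of the stereo mark? The reactant is drawn with a defined configuration at S8, and the product carries no such mark.

As its zero a barrier has the reactant at its lowest located minimum; no structure was relaxed in a solvent model: each such model acts on the gas-phase geometries as they are; barriers are told in electronic energy, at B3LYP-D3(BJ)/def2-SVP. From the gas phase to a conductor-like polarizable continuum model of acetonitrile this step's barrier goes from 15.8 kcal/mol to 20.1 kcal/mol: the change of medium shifts the barrier by +4.3 kcal/mol. Among the steps counted for the class, 141 in all, the shifts centre on a median of +3.7 kcal/mol, with eight of ten inside +2.8 kcal/mol to +4.6 kcal/mol; this step, itself counted, lies within that span. Should a further step of the class come up, add 3.7 kcal/mol to the value in the gas phase, and the result estimates that step's barrier in the conductor-like model of acetonitrile; that estimate has a margin of 0.9 kcal/mol, the span's greatest distance from the median; the margin speaks of the shift alone and leaves open whether the continuum model is right. For the step at hand, 15.8 kcal/mol plus 3.7 kcal/mol gives 19.5 kcal/mol; computed in the conductor-like model of acetonitrile, the barrier is 20.1 kcal/mol; the two lie 0.6 kcal/mol apart, inside the margin; had nothing been added, 4.3 kcal/mol would lie between the two.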